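`CC/[CH:7]=[N+:6](/C)[O-:2].C[C:5](C(F)F)=[CH2:8]`

Trust nothing until the drawing has been read. On one side stands a chain of three atoms, C7, N6 and O2. C7 carries an ethyl group and one hydrogen and is double-bonded to N6. N6 carries a methyl group and the formal positive charge. O2 is bound to N6 alone and carries the formal negative charge. On the other side stands a double bond between C5 and C8. C5 carries a methyl group and a difluoromethyl group, and C8 is a methylene end with two hydrogens. The reaction is `CC/[CH:7]=[N+:6](/C)[O-:2].C[C:5](C(F)F)=[CH2:8]>>CC[C@@H:7]1[N:6](C)[O:2][C@:5](C)(C(F)F)[CH2:8]1`. As drawn, from left to right, this step is a 1,3-dipolar cycloaddition of a nitrone to an alkene.

What does the drawing demand? Two bonds form, C7-C8 and O2-C5. The carbon with the ethyl group meets the methylene end, and the oxygen meets the carbon with the two groups. C7-N6 drops to a single bond, and C8-C5 drops to a single bond. The ring in the drawn product holds five atoms: C7, N6, O2, C5 and C8. C7 and C5 each carry four different groups there. The transition state in this calculation has the endo shape, with the methyl group as the reference group.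

Two conventions need stating before any number is accepted. By bond order is meant the Wiberg bond order in the IAO basis. The level is B3LYP-D3(BJ)/def2-SVP in the gas phase, the energies are given in electronic energy and a barrier is counted from the complex of the two partners, unless something else is named.

Take a point on the way up: how far apart are C7 and C8, and how far apart are O2 and C5? At 24% of the stretch of the path in which the bonds change, the electronic energy at B3LYP-D3(BJ)/def2-SVP in the gas phase is 11.7 kcal/mol above the complex of the two partners, with C7-C8 at 2.48 Å (bond order 0.13), O2-C5 at 2.39 Å (0.11).

Where on the path does the top lie? The transition state comes at 48% of the stretch of the path in which the bonds change.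

And how far have the two new bonds come there, judged by bond order? At the transition state the two forming bonds stand, on average, at 38% of their change in bond order; under 40% counts as early and over 60% as late, so it is early; the per cent of the stretch measures something else, the place on the way.

A sceptic asks twice: how high is that top? The calculation puts the step at a barrier of 16.5 kcal/mol at B3LYP-D3(BJ)/def2-SVP in the gas phase, in electronic energy, above the complex of the two partners. Beside it stands a barrier of 20.0 kcal/mol at ωB97M-V/def2-TZVP//B3LYP-D3(BJ)/def2-SVP in the gas phase, in electronic energy, above the complex of the two partners. The path has a single stage.

Now the far side of the top: what do C7-C8 and O2-C5 measure there? At 99% of the stretch of the path in which the bonds change, the electronic energy at B3LYP-D3(BJ)/def2-SVP in the gas phase is 13.7 kcal/mol below the complex of the two partners, with C7-C8 at 1.59 Å (bond order 0.95), O2-C5 at 1.58 Å (0.84). From the point at 99% of that stretch the energy has 7.5 kcal/mol yet to fall to the minimum at the product end of the path. For the whole step there is a reaction energy of -21.2 kcal/mol at B3LYP-D3(BJ)/def2-SVP in the gas phase, in electronic energy, between the minima at the two ends of the path.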